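`CC(C)(C)[C:3](=[CH2:9])[CH-:2][N+:7]#[C:6]C`

Groups on the reacting atoms, to start. C3 carries the tert-butyl group and is double-bonded to C9, a methylene end. C2, next door to C3, bears one hydrogen and the formal negative charge. N7 holds the formal positive charge and is triple-bonded to C6, and C6 carries a methyl group.

The step as drawn: `CC(C)(C)[C:3](=[CH2:9])[CH-:2][N+:7]#[C:6]C>>CC(C)(C)[C:3]1=[CH:2][N:7]=[C:6](C)[CH2:9]1`

The step drawn here, read from left to right, is a 1,5-electrocyclisation of a C-vinyl nitrile ylide.

C6-C9 is the one bond that forms. C3-C9 drops to a single bond, and C2-C3 rises to a double bond. C6-N7 is drawn triple on the left and double on the right. The product drawn holds a five-membered ring and carries no formal charges.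

Open questions for later me: how high is the climb to this ring closure? And how many numbers can honestly be called "the barrier" of one saddle point? How far apart do they sit?

The convention for these notes: barriers are counted from the reactant at its lowest located minimum; unless something else is named they are given in electronic energy, in the gas phase, at ωB97M-V/def2-TZVP//B3LYP-D3(BJ)/def2-SVP.

On that footing, the ring closure has a barrier of 10.5 kcal/mol in electronic energy above the reactant at its lowest located minimum at ωB97M-V/def2-TZVP//B3LYP-D3(BJ)/def2-SVP in the gas phase.

Now walk through the kinds of energy. Zero-point energy comes in next, and the step shows a barrier of 10.1 kcal/mol in electronic energy with zero-point energy above the reactant at its lowest located minimum at ωB97M-V/def2-TZVP//B3LYP-D3(BJ)/def2-SVP in the gas phase.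

Enthalpy gives a barrier of 9.5 kcal/mol in enthalpy above the reactant at its lowest located minimum at ωB97M-V/def2-TZVP//B3LYP-D3(BJ)/def2-SVP in the gas phase.

The harmonic treatment brings a barrier of 11.1 kcal/mol in free energy (harmonic, 1 atm) above the reactant at its lowest located minimum at ωB97M-V/def2-TZVP//B3LYP-D3(BJ)/def2-SVP in the gas phase.

Changing the standard state gives a barrier of 11.1 kcal/mol in free energy (harmonic, 1 M) above the reactant at its lowest located minimum at ωB97M-V/def2-TZVP//B3LYP-D3(BJ)/def2-SVP in the gas phase.

A reminder on the low modes: in Grimme's treatment each vibration's entropy lies between that of a harmonic oscillator and that of a free rotor, the softer the vibration the closer to the rotor, while zero-point energy and enthalpy stay harmonic.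

That treatment yields a barrier of 10.8 kcal/mol in free energy (low modes after Grimme, 1 atm) above the reactant at its lowest located minimum at ωB97M-V/def2-TZVP//B3LYP-D3(BJ)/def2-SVP in the gas phase.

With the other standard state, the step has a barrier of 10.8 kcal/mol in free energy (low modes after Grimme, 1 M) above the reactant at its lowest located minimum at ωB97M-V/def2-TZVP//B3LYP-D3(BJ)/def2-SVP in the gas phase.

Next, keep the geometries and swap the method for the single points. Side by side, on the geometries optimised at B3LYP-D3(BJ)/def2-SVP, the saddle point's and those of the minima on both sides, the barrier in electronic energy above the reactant at its lowest located minimum in the gas phase comes to 12.6 kcal/mol at B3LYP-D3(BJ)/def2-SVP, 12.8 kcal/mol at M06-2X/6-31G(d), 11.6 kcal/mol at ωB97X-D/6-311+G(d,p), 12.1 kcal/mol at ωB97X-D/def2-TZVP and 10.5 kcal/mol at ωB97M-V/def2-TZVP.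

Two of these are worth noting as shifts. Going from B3LYP-D3(BJ)/def2-SVP to M06-2X/6-31G(d)//B3LYP-D3(BJ)/def2-SVP, in electronic energy in the gas phase, moves the barrier, counted from the reactant at its lowest located minimum, by 0.2 kcal/mol, which counts as about the same.

And going from B3LYP-D3(BJ)/def2-SVP to ωB97X-D/def2-TZVP//B3LYP-D3(BJ)/def2-SVP, in electronic energy in the gas phase, moves the barrier, counted from the reactant at its lowest located minimum, by 0.5 kcal/mol, which counts as about the same.

Where does the step lead?

The path shows a reaction energy in electronic energy between the minima at the two ends of the path at B3LYP-D3(BJ)/def2-SVP in the gas phase that comes to -43.9 kcal/mol.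

The step has a reaction energy in electronic energy between the minima at the two ends of the path at ωB97M-V/def2-TZVP//B3LYP-D3(BJ)/def2-SVP in the gas phase that comes to -52.4 kcal/mol.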